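Which bonds change in this step, and what does its barrier come to?

Start with the drawing, `[H]/N=[C:6](/C)[O:8][CH2:5]O>>O[CH:5]=[O:8].[H]/N=[CH:6]/C`, and with what sits on the reacting atoms. C6 carries a methyl group and a double bond to an imine nitrogen that bears one hydrogen. C5 carries a hydroxyl group and two hydrogens, one of them named H5. O8 bridges the two carbons, and no atom in any of the three structures carries a formal charge.

The steps classed with this one are steps that start from one molecule, taken from two public data sets and computed anew; they share one pattern of bonds with it: a carbon-hydrogen bond forms, a carbon-hydrogen bond breaks, a carbon-oxygen bond breaks and a carbon-oxygen single bond becomes a double bond. The sorting looks at the changing bonds and at which of them share an atom, at nothing beyond in the molecule; the members hold up to 9 non-hydrogen atoms.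

Here those bonds have names. C6 bears no hydrogen in the reactant. C6-H5 forms and C5-H5 breaks, so H5 ends up on the other carbon. C6-O8 breaks, and C5-O8 rises to a double bond. C6-O8 is the one link between the C6 end and the C5 end of the chain, so one molecule gives two. At the saddle point C6, O8, C5 and H5 form a ring of four atoms. C5 now bears the double bond to O8, the hydroxyl group and one hydrogen, in formic acid, `[O:8]=[CH:5]O`. C6 now bears the former H5, the methyl group and the double bond to nitrogen, in the imine `[H]/N=C/C`.

The two barriers are taken from the minimum at the reactant end of the path; one level serves throughout, B3LYP-D3(BJ)/def2-SVP in the gas phase, for geometries and harmonic frequencies too; in this class one molecule passes through the saddle point. No vibration is ever at rest; what all of them keep at absolute zero is the zero-point energy, and its change enters the barrier. The electronic barrier of this step, 67.8 kcal/mol, becomes 63.6 kcal/mol with zero-point energy: the correction amounts to -4.2 kcal/mol. -4.3 kcal/mol is the median correction over 63 of the class's steps, and -5.5 kcal/mol to -3.4 kcal/mol holds four in five of them; the step told here lies inside that range. To estimate a further step of this class, take 4.3 kcal/mol off its electronic barrier and expect to be within 1.2 kcal/mol, as for at least four in five counted steps. Applied here the rule yields 63.5 kcal/mol, the calculation 63.6 kcal/mol; that leaves 0.1 kcal/mol, which is inside the margin.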